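`[CH:3]#[N+:1][CH2-:9].C[C:8]#[C:5]c1ccoc1>>C[C:8]1=[C:5](c2ccoc2)[CH2:9][N:1]=[CH:3]1`

`c1ccc([C:3]#[N+:1][CH2-:9])cc1.C[C:8]#[C:5]c1ccoc1>>C[C:8]1=[C:5](c2ccoc2)[CH2:9][N:1]=[C:3]1c1ccccc1`

The pair shown is made of two reactions of a single class: each time, from left to right as drawn, a 1,3-dipolar cycloaddition of a nitrile ylide to an alkyne.

One group separates the two reactions: C3 bears a hydrogen atom in the hydrogen member and a phenyl group in the phenyl member. On the left-hand side of each stands a nitrile ylide, a chain of three atoms, C3, N1 and C9, with C3 triply bonded to N1, a positive formal charge on N1 and a negative one on the methylene carbon C9. Beside it stands the alkyne, the same molecule in both members: C8 and C5 are its two triply bonded carbons, C8 carrying a methyl group and C5 a furan ring. On the right-hand side of each stands one neutral molecule with a five-membered ring of C3, N1, C9, C5 and C8. Two bonds form, C3-C8 and C9-C5, and they close that ring. No bond breaks: C8-C5 drops from a triple to a double bond, and the carbon-nitrogen triple bond of the ylide is a double bond in the ring. The formal charges are gone. The changed group stands on C3 on both sides, directly on an atom whose bonds change. On the left-hand side C3 is the end of the chain; on the right-hand side it is a ring atom, double-bonded to N1 and joined to C8 by a new bond. One ring atom lies between C3 and each end of C9-C5: N1 on the way to C9, C8 on the way to C5.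

The four numbers rest on the structures optimised in the gas phase; the reaction energies compared are electronic ones, from the single level B3LYP-D3(BJ)/def2-SVP; lower means more negative or less positive, and a lower member is named only where the two differ by more than 1.0 kcal/mol; for both members the reaction energy is taken between the separate, relaxed molecules of the two sides, right-hand side less left-hand side.

Taken in the gas phase, the reaction energy is -91.0 kcal/mol in the hydrogen member's case and -89.9 kcal/mol in the phenyl member's; the hydrogen member's reaction energy is the lower of the two, by 1.1 kcal/mol.

The hydrogen member's reaction energy in a conductor-like polarizable continuum model of acetonitrile amounts to -90.4 kcal/mol, the phenyl member's to -89.6 kcal/mol; neither is named as the lower, since 0.8 kcal/mol is too close to call.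

The difference, the phenyl member's reaction energy less the hydrogen member's, is what a formal exchange would cost or give: the phenyl member's reaction forwards together with the hydrogen member's backwards.

Between the gas phase and the conductor-like model of acetonitrile the shifts in reaction energy are +0.6 kcal/mol for the hydrogen member, +0.3 kcal/mol for the phenyl member; the difference was +1.1 kcal/mol and becomes +0.8 kcal/mol: a change of 0.3 kcal/mol.

The count for this class covers 330 pairs built from 305 reactions: 0.3 kcal/mol is the median size of a difference's change, 1.0 kcal/mol that of a reaction energy's shift; in eight pairs out of ten the change is 0.6 kcal/mol or less; 193 pairs can be ranked in the gas phase, and in the conductor-like model of acetonitrile the ranking is unchanged in 177, reversed in none and lost, as too close, in 16; the pairs counted for the class include this pair.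

For a pair of the class that was not counted, estimate the difference in the conductor-like model of acetonitrile by the one in the gas phase; eight times out of ten the two lie within 0.6 kcal/mol; in 177 of the 193 ranked pairs the lower member stays the same; a difference changes by 0.3 kcal/mol in the median, a reaction energy on its own shifts by 1.0 kcal/mol: at least twice as much; the accuracy of the continuum model is not what these counts test.

For this pair the rule is off by 0.3 kcal/mol, a miss within the 0.6 kcal/mol that covers eight pairs in ten; the ranking that can be given in the gas phase, with the hydrogen member lower, is too close to call in the conductor-like model of acetonitrile.

How often such an estimate holds was counted on some computed cases of the class; for further cases it may hold less often.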